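The acetyl member: `[N-:9]=[N+:1]=[O:8].CC(=O)[C:3]1=[CH:7]CCCC1>>CC(=O)[C@:3]12CCCC[C@H:7]1[O:8][N:1]=[N:9]2`

The acetoxy member: `[N-:9]=[N+:1]=[O:8].CC(=O)O[C:3]1=[CH:7]CCCC1>>CC(=O)O[C@:3]12CCCC[C@H:7]1[O:8][N:1]=[N:9]2`

One class holds both reactions shown: taken from left to right as drawn, either one is a 1,3-dipolar cycloaddition of nitrous oxide to an alkene.

One thing separates the two drawings: the group on C3. In the acetyl member, C3 carries an acetyl group, bonded through its carbonyl carbon; in the acetoxy member, C3 carries an acetoxy group, bonded through an ester oxygen, which puts the carbonyl carbon one atom away from C3. Left-hand side, both members: two molecules, nitrous oxide with its chain N9, N1, O8, and a six-membered carbon ring whose one double bond is C7-C3, with a hydrogen on C7. Right-hand side, both members: one molecule. N9-C3 forms and O8-C7 forms, two new bonds, and they close a five-membered ring of C3, C7, O8, N1 and N9, fused to the carbon ring along C7-C3. C7-C3 drops to a single bond, and O8-N1 drops to a single bond. No bond is lost outright, and the formal charges on N9 and N1 are gone. The changed group sits directly on C3 on both sides, an atom whose bonds change: on the left it is on a carbon of the double bond, on the right on a ring-fusion carbon that now holds N9.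

Which member has the lower, that is the more negative, reaction energy is said only for differences above 1.0 kcal/mol; either member's reaction energy is a difference between the separate, relaxed molecules of the two sides: right-hand side less left-hand side; the same structures, optimised at B3LYP-D3(BJ)/def2-SVP, are used for both kinds of energy, and the harmonic frequencies come from that level; only the kind of energy changes; level and medium stay B3LYP-D3(BJ)/def2-SVP and the gas phase; the conditions behind a free energy are an ideal gas at 1 atm for each molecule, and 298.15 K; a product that is one molecule has less free motion than the two reactants had, and only the free energy counts that loss of entropy.

For the reaction energy in electronic energy the calculation returns -3.9 kcal/mol for the acetyl member and -6.7 kcal/mol for the acetoxy member; the difference comes to 2.8 kcal/mol, and the lower value belongs to the acetoxy member.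

Taken in free energy, the reaction energy is 10.0 kcal/mol in the acetyl member's case and 8.5 kcal/mol in the acetoxy member's, so that the acetoxy member lies 1.5 kcal/mol lower.

The difference, the acetoxy member's reaction energy less the acetyl member's, is itself a reaction energy: that of a formal exchange, the acetoxy member's reaction run forwards and the acetyl member's run backwards.

On going from electronic energy to free energy the reaction energy of the acetyl member shifts by +13.9 kcal/mol, the one of the acetoxy member by +15.2 kcal/mol; that takes the difference from -2.8 kcal/mol to -1.5 kcal/mol: a change of 1.3 kcal/mol.

For 242 counted pairs from 211 reactions of the class, the median shift of a reaction energy is 14.5 kcal/mol in size, the median change of a difference 0.4 kcal/mol; eight in ten differences change by 0.9 kcal/mol or less; a lower member is named in electronic energy in 177 pairs; in free energy that member stays lower in 162, gives way in none, and the call is too close in 15; this pair was itself counted for the class.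

Given a further pair from this class, estimate the difference in free energy by the one in electronic energy; eight times out of ten the two lie within 0.9 kcal/mol; in 162 of the 177 ranked pairs the lower member stays the same; single reaction energies are shifted at least twice as much, 14.5 kcal/mol against 0.4 kcal/mol in the median; agreement between the two settings is counted; the accuracy of the harmonic treatment is a separate matter.

Held against that rule, this pair's difference changes by 1.3 kcal/mol, outside the rule's 0.9 kcal/mol; and the acetoxy member keeps the lower reaction energy from electronic energy to free energy.

How often such an estimate holds was counted on some computed cases of the class; for further cases it may hold less often.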